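In `CO[c:1]1o[cH:2][cH:7][cH:9]1.FC[CH:5]=[O:4]>>CO[C@:1]12O[C@H:2]([CH:7]=[CH:9]1)[O:4][C@@H:5]2CF`, two bonds have to form: C1-C5, joining a ring carbon to the aldehyde carbon, and C2-O4, joining the other ring carbon beside the ring oxygen to the aldehyde oxygen. In the same step C5-O4, C1-C9 and C7-C2 each drop to a single bond, and C9-C7 rises to a double bond. The methoxy group on C1 stays in place.

The second reaction keeps `COc1ccco1` and exchanges the aldehyde `[O:4]=[CH:5]CF` for `[O:4]=[CH:5]Cc1ccc(Cl)cc1`. In both members C5 carries a methylene carbon. That carbon holds the fluorine in the fluoro member and the aryl ring in the 4-chlorophenyl member. The varied group therefore sits on the carbon next to C5, an atom that gains a bond, and O4 is bonded to C5 on the other side.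

What does this exchange do to the barrier? Does C1-C5, the new bond at C5, reach a different point at the transition state? Does C2-O4, at the far end of the aldehyde group? Do the charges on the reacting atoms differ? And where does each reaction end?

What follows uses the setting, unless another is named: electronic energy, ωB97M-V/def2-TZVP//B3LYP-D3(BJ)/def2-SVP, the gas phase, with a barrier measured from the separated molecules. In the calculation, from the fluoro member to the 4-chlorophenyl member the barrier in electronic energy above the separated molecules at ωB97M-V/def2-TZVP//B3LYP-D3(BJ)/def2-SVP in the gas phase goes up by 1.5 kcal/mol, from 22.0 kcal/mol to 23.5 kcal/mol.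

Now the transition states. In each member the reacting atoms form a ring of six atoms, endo. The bond orders are of Wiberg's kind, in the IAO basis and the charges are IAO charges, at B3LYP-D3(BJ)/def2-SVP. For the new bonds at C5 and at O4, and for the charges on the reacting atoms, the two members are about the same in the share of its change in bond order that C1-C5 has made, the share of its change in bond order that C2-O4 has made, the charge on C1, the charge on C2, the charge on C5 and the charge on O4, all at the transition state. On the reaction coordinate, the transition state is central in both members.

The step ends at `CO[C@:1]12[CH:9]=[CH:7][C@H:2]([O:4][C@@H:5]1CF)O2` for the fluoro member and at `CO[C@:1]12[CH:9]=[CH:7][C@H:2]([O:4][C@@H:5]1Cc1ccc(Cl)cc1)O2` for the 4-chlorophenyl member. In these products C1 and C2 are linked through the original ring oxygen, through C9 and C7, and through C5 and O4. For the step as a whole, the reaction energy in electronic energy between the separate, relaxed molecules of the two sides at ωB97M-V/def2-TZVP//B3LYP-D3(BJ)/def2-SVP in the gas phase for the fluoro member, -2.8 kcal/mol, and that for the 4-chlorophenyl member, -2.3 kcal/mol, are about the same.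

One remaining comparison concerns the same two transition states: the barrier in electronic energy above the separated molecules at B3LYP-D3(BJ)/def2-SVP in the gas phase for the fluoro member, 18.7 kcal/mol, is lower than that for the 4-chlorophenyl member, 20.8 kcal/mol.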